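Let us begin at the reactant end of the path, where every bond still stands as drawn. Here is the whole step, with its reacting atoms labelled: `COC(=O)[C:8]1=[C:2](c2cccc(F)c2)[O:5][C:3](=[O:7])[C:10]1=[O:4]>>COC(=O)[C:8]([C:2](c1cccc(F)c1)=[O:5])=[C:10]=[O:4].[C-:3]#[O+:7]`. As drawn, from left to right, this step is a loss of carbon monoxide from a furan-2,3-dione to an alpha-oxoketene.

So what do you have in front of you? The reactant `COC(=O)[C:8]1=[C:2](c2cccc(F)c2)[O:5][C:3](=[O:7])[C:10]1=[O:4]` is one molecule built on a five-membered ring, and you walk round that ring through C8, C2, O5, C3 and C10. Four of those ring atoms are carbons and one, O5, is an oxygen. Between C8 and C2 you see the only carbon-carbon double bond of the ring. C3 carries the carbonyl oxygen O7 and C10 carries the carbonyl oxygen O4, and these two carbonyl carbons are bonded to each other.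

What sits on these atoms beyond the ring itself? C8 bears the methyl ester group. C2 bears a phenyl ring with fluorine in the meta position. O5 has only its two ring neighbours, C2 and C3. C3 and C10 carry their carbonyl oxygens and nothing else.

Now read the products. The small one, `[C-:3]#[O+:7]`, is carbon monoxide, drawn with a negative charge on C3 and a positive charge on O7. Which atoms does it take from the ring? C3 and O7, so C3 has to part from both of its ring neighbours. O5-C3 breaks and C3-C10 breaks: two bonds go, and the ring is open. What happens to the electrons of the atoms left behind? Follow them along the chain. C3-O7 rises to a triple bond. O5-C2 rises to a double bond, so O5 ends as a carbonyl oxygen on C2. C8-C2 drops to a single bond. C10-C8 rises to a double bond.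

That gives you the second product, `COC(=O)[C:8](=[C:10]=[O:4])[C:2](=[O:5])c1cccc(F)c1`, an open chain. Its centre is C8, which keeps the methyl ester group and holds on to C2. C2 is now a ketone carbon that keeps its fluorinated phenyl ring. C10 stands between C8 and O4, with double bonds drawn to both.

Energies are electronic, at B3LYP-D3(BJ)/def2-SVP in the gas phase, counted from the minimum at the reactant end of the path; how far a bond has come means the share made of its change in Wiberg bond order between the path's two ends. This step's barrier is 30.7 kcal/mol and its reaction energy +18.3 kcal/mol. At the saddle point O5-C3 measures 2.07 Å (bond order 0.24) and C3-C10 measures 2.07 Å (bond order 0.36). 67%: so far, on the mean, the two breaking bonds have come at the saddle point; over 158 steps of the class, computed alike, the median is 69%, and the middle eight tenths run from 65% to 74%: this step lies inside that span. Up to a reaction energy of +18.8 kcal/mol, their median, these steps make up the less uphill half, with saddle points at a median of 67%; the other half at 72%: in this class the bonds have come less far at the saddle points of the less uphill steps; this step is of the less uphill half. The 87 classes computed alike, cut in three by their median reaction energies: in the most downhill third (-107.9 kcal/mol to -31.5 kcal/mol) the classes' saddle points lie at a median of 27%, in the middle third at 39%, in the third at the uphill end (-9.5 kcal/mol to +39.7 kcal/mol) at 51%; this step's class, at +18.8 kcal/mol, is of the last third; for related steps textbooks know this direction, the more downhill the earlier the saddle point, as the Hammond postulate. Of every 100 steps of this step's class 78 have the bond in O5-C3's place further along at the saddle point, 0 the one in C3-C10's place, and in 22 the two are level or no call can be made; in this step O5-C3 is the further along. A next step of this step's class has 5 points to allow for around the class's median: eight of ten or more of its steps keep within that; less far the less uphill that next step is. This step's reaction energy is better taken from ωB97M-V/def2-TZVP, which on the same geometries gives +9.1 kcal/mol. At ωB97M-V/def2-TZVP the median reaction energy for this step's class would be about +12 kcal/mol in place of +18.8 kcal/mol.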